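Let us put the reactant `[H]/N=[CH:2]/[CH:5]([CH2:1][O:4]C)NC` on the board and read what sits where. C5 is the central carbon. It carries the methylamino group, the imine carbon C2 and the methylene carbon C1. C1 in turn bears the methoxy oxygen O4, and C2 is doubly bonded to a nitrogen that has one hydrogen. On the product side we have two molecules, `[CH2:1]=[CH:5]NC` and `[H]/N=[CH:2]/[O:4]C`. Comparing the drawings, C2-O4 forms, C2-C5 breaks, O4-C1 breaks, and C5-C1 rises to a double bond. The four reacting atoms C2, C5, C1 and O4 form a ring of four at the transition state, and the methoxy oxygen sits on C1 in the reactant and on C2 in the product.

What would one say with only these drawings in hand? The forecaster reasoned that a compact four-centre rearrangement of this kind should be costly. It reasoned that the methylamino group could stabilise positive character on C5, and that the imine carbon would take up the incoming oxygen readily. The forecaster concluded that these features would temper the cost without removing it. For the geometry, the forecaster expected both the breaking carbon-carbon bond and the new carbon-oxygen bond to be stretched at the saddle point. It thought that the amino-bearing carbon would let the carbon-carbon bond release while the new carbon-oxygen bond was still only partly established, so the cleavage was expected to be further along than the formation.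

Now the picture at the saddle point. The calculation gives 1.63 Å for C2-O4 and 1.89 Å for C2-C5 and 1.85 Å for O4-C1 at the transition state. On the new bond to oxygen: the forecast of 2.10 Å for C2-O4 came out 0.47 Å too long. On the carbon-carbon bond that breaks: the forecast of 2.05 Å for C2-C5 came out 0.16 Å too long.

Lengths of different kinds of bond are awkward to set side by side, and we want a common scale; by bond order is meant the Wiberg bond order in the IAO basis, by charge the IAO charge, at B3LYP-D3(BJ)/def2-SVP on the data set's geometries. On that scale the calculation gives C2-O4 with a bond order of 0.65 at the transition state, C2-C5 with a bond order of 0.51 and O4-C1 with a bond order of 0.45. The fourth edge of the ring appears as C5-C1 with a bond order of 1.25. How far has each come between the reactant picture and the product picture? On how far each has come: C2-O4 has made 58% of its change in bond order at the transition state, C2-C5 has made 48% of its change in bond order, and O4-C1 has made 54% of its change in bond order. For the two bonds at oxygen, at the transition state, C2-O4 and O4-C1 are about equally far along. On cleavage against formation at C2: the blind forecast that C2-C5 would be further along than C2-O4 at the transition state has the numbers leaning against it: they put C2-O4 ahead, though not by enough on every measure for a firm call. Over the ring as a whole, the three forming and breaking bonds have made 53% of their change in bond order on average at the transition state, and the saddle point is central.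

Which atoms carry the charge in this ring? The calculation finds O4 with a charge of -0.36 e at the transition state and C2 with a charge of 0.19 e. The two carbons of the nascent alkene show up as C5 with a charge of -0.12 e and C1 with a charge of -0.11 e.

Only now do we ask how high this sits. A word on conventions: unless something else is named, an energy here is an electronic energy at B3LYP-D3/TZVP in the gas phase, and a barrier is counted from the reactant as the data set optimised it on its own. Bond orders and charges are ours, at B3LYP-D3(BJ)/def2-SVP on the geometries of the RGD1 data set; the energies are that set's own, at B3LYP-D3/TZVP; the set assigned the saddle point to this reaction with a trained classifier, and it reports no path followed from it at a DFT level. For the forward direction the calculation gives a 78.3 kcal/mol barrier in electronic energy at B3LYP-D3/TZVP in the gas phase (above the reactant as the data set optimised it on its own). On that height: the blind forecast of 48.0 kcal/mol for the barrier in electronic energy at B3LYP-D3/TZVP in the gas phase (above the reactant as the data set optimised it on its own) came out 30.3 kcal/mol too low. Setting the two sides against each other, the calculation gives a reaction energy in electronic energy at B3LYP-D3/TZVP in the gas phase (between the molecules of the two sides, each as the data set optimised it on its own) that comes to 4.9 kcal/mol. For the way back, from enamine and imidate to the reactant, the calculation gives a reverse barrier of 73.4 kcal/mol in electronic energy at B3LYP-D3/TZVP in the gas phase (above the separate products, each as the data set optimised it on its own).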